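Start with what hangs on the ring in `COC[C:1]1=[C:6](C)[N:10](c2ccccc2)[C:3](=[O:5])[C:8]1=[O:7]`. The ring has five members. N10 carries a phenyl group, C6 carries a methyl group, and C1 carries a methoxymethyl group. C3 and C8 are neighbouring carbonyl carbons, and C3 is also bonded to N10.

The reaction as drawn is `COC[C:1]1=[C:6](C)[N:10](c2ccccc2)[C:3](=[O:5])[C:8]1=[O:7]>>COC[C:1](/[C:6](C)=[N:10]/c1ccccc1)=[C:8]=[O:7].[C-:3]#[O+:5]`.

The step drawn here, read from left to right, is a loss of carbon monoxide from a pyrrole-2,3-dione to an imidoylketene.

N10-C3 and C3-C8 break, so C3 leaves with O5 as carbon monoxide. N10-C6 rises to a double bond, C8-C1 rises to a double bond, and C1-C6 drops to a single bond.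

The forecaster pictured both ring bonds at C3 breaking in a single step. It expected the saddle point to be hard to reach, since a linear ketene and the triple bond of carbon monoxide would have to develop from a bent acyl carbon. For the whole step the forecaster reasoned that the strong triple bond would roughly offset the loss of the amide and the two ring bonds. It judged that the conjugated imidoylketene would recover some stabilization. It expected the products to lie above the reactant in electronic energy.

Now to the height of the climb: barriers are counted from the minimum at the reactant end of the path; unless something else is named they are given in electronic energy, in the gas phase, at ωB97M-V/def2-TZVP//B3LYP-D3(BJ)/def2-SVP.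

The calculation finds a barrier in electronic energy above the minimum at the reactant end of the path at ωB97M-V/def2-TZVP//B3LYP-D3(BJ)/def2-SVP in the gas phase that comes to 41.2 kcal/mol.

The blind forecast of 40.0 kcal/mol for the barrier in electronic energy above the minimum at the reactant end of the path at ωB97M-V/def2-TZVP//B3LYP-D3(BJ)/def2-SVP in the gas phase came out 1.2 kcal/mol too low, which counts as a hit.

Adding zero-point energy to the saddle point and the minimum gives a barrier in electronic energy with zero-point energy above the minimum at the reactant end of the path at ωB97M-V/def2-TZVP//B3LYP-D3(BJ)/def2-SVP in the gas phase that comes to 38.2 kcal/mol. The next kind of energy is enthalpy, with a barrier in enthalpy above the minimum at the reactant end of the path at ωB97M-V/def2-TZVP//B3LYP-D3(BJ)/def2-SVP in the gas phase that comes to 38.9 kcal/mol.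

The free energy of activation is the free-energy difference between the saddle point and the starting minimum, the quantity that governs how fast a step goes.

Here the harmonic treatment brings a barrier in free energy (harmonic, 1 atm) above the minimum at the reactant end of the path at ωB97M-V/def2-TZVP//B3LYP-D3(BJ)/def2-SVP in the gas phase that comes to 36.9 kcal/mol. The other standard state gives a barrier in free energy (harmonic, 1 M) above the minimum at the reactant end of the path at ωB97M-V/def2-TZVP//B3LYP-D3(BJ)/def2-SVP in the gas phase that comes to 36.9 kcal/mol. Treating the low modes after Grimme gives a barrier in free energy (low modes after Grimme, 1 atm) above the minimum at the reactant end of the path at ωB97M-V/def2-TZVP//B3LYP-D3(BJ)/def2-SVP in the gas phase that comes to 37.3 kcal/mol. With that treatment and the other standard state, the chemist reads a barrier in free energy (low modes after Grimme, 1 M) above the minimum at the reactant end of the path at ωB97M-V/def2-TZVP//B3LYP-D3(BJ)/def2-SVP in the gas phase that comes to 37.3 kcal/mol.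

The structures can also stay fixed while the method changes: on the geometries optimised at B3LYP-D3(BJ)/def2-SVP, the saddle point's and those of the minima on both sides, the barrier in electronic energy above the minimum at the reactant end of the path in the gas phase comes to 43.2 kcal/mol at B3LYP-D3(BJ)/def2-SVP, 40.5 kcal/mol at M06-2X/def2-TZVP, 44.8 kcal/mol at ωB97X-D/6-311+G(d,p), 49.9 kcal/mol at ωB97X-D/def2-SVP and 41.2 kcal/mol at ωB97M-V/def2-TZVP.

Taking the methods one at a time, set against B3LYP-D3(BJ)/def2-SVP, M06-2X/def2-TZVP//B3LYP-D3(BJ)/def2-SVP lowers the barrier, counted from the minimum at the reactant end of the path, by 2.6 kcal/mol, both in electronic energy in the gas phase. Next, set against B3LYP-D3(BJ)/def2-SVP, ωB97X-D/6-311+G(d,p)//B3LYP-D3(BJ)/def2-SVP raises the barrier, counted from the minimum at the reactant end of the path, by 1.6 kcal/mol, both in electronic energy in the gas phase. The third comparison runs the same way: set against B3LYP-D3(BJ)/def2-SVP, ωB97X-D/def2-SVP//B3LYP-D3(BJ)/def2-SVP raises the barrier, counted from the minimum at the reactant end of the path, by 6.8 kcal/mol, both in electronic energy in the gas phase.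

Solvent comes last. For the first medium, going from the gas phase to a conductor-like polarizable continuum model of toluene at B3LYP-D3(BJ)/def2-SVP, in electronic energy, raises the barrier, counted from the minimum at the reactant end of the path, by 2.6 kcal/mol. With its second model, going from the gas phase to the SMD (solvation model based on density) continuum model of toluene at B3LYP-D3(BJ)/def2-SVP, in electronic energy, raises the barrier, counted from the minimum at the reactant end of the path, by 3.9 kcal/mol. Turning to the other medium, going from the gas phase to a conductor-like polarizable continuum model of acetonitrile at B3LYP-D3(BJ)/def2-SVP, in electronic energy, raises the barrier, counted from the minimum at the reactant end of the path, by 4.9 kcal/mol. Its second model completes the set: going from the gas phase to the SMD (solvation model based on density) continuum model of acetonitrile at B3LYP-D3(BJ)/def2-SVP, in electronic energy, raises the barrier, counted from the minimum at the reactant end of the path, by 6.1 kcal/mol.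

Past the saddle point the path runs on to `COCC(=C=O)/C(C)=N/c1ccccc1` and `[C-]#[O+]`.

The step ends with a reaction energy in electronic energy between the minima at the two ends of the path at ωB97M-V/def2-TZVP//B3LYP-D3(BJ)/def2-SVP in the gas phase that comes to 26.3 kcal/mol.

It also shows a reaction energy in electronic energy between the minima at the two ends of the path at B3LYP-D3(BJ)/def2-SVP in the gas phase that comes to 34.6 kcal/mol.

The blind forecast of 7.0 kcal/mol for the reaction energy in electronic energy between the minima at the two ends of the path at ωB97M-V/def2-TZVP//B3LYP-D3(BJ)/def2-SVP in the gas phase came out 19.3 kcal/mol too low.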